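The forecaster could see the structures and the bonds that change, and it could not see a single number of the calculation. The reaction as drawn is `N#Cc1cccc([N:6]=[N+:1]=[N-:9])c1.C[C:2]1=[C:8](C)C(=O)OC1=O>>C[C@@:2]12C(=O)OC(=O)[C@:8]1(C)[N:9]=[N:1][N:6]2c1cccc(C#N)c1`. The step drawn here, read from left to right, is a 1,3-dipolar cycloaddition of an azide to an alkene. Partner A is `N#Cc1cccc([N:6]=[N+:1]=[N-:9])c1`, which bears N1, N6 and N9, and partner B is `C[C:2]1=[C:8](C)C(=O)OC1=O`, which bears C2 and C8.

The drawing can be read directly. In partner A, N6 bears the aryl ring, which also carries a cyano group meta to the azide; N1 is the central nitrogen and N9 is the free end of the chain. In partner B, C2 and C8 are the two carbons of the double bond, each with a methyl group and each joined to a carbonyl carbon of a five-membered anhydride ring. Two new bonds form, N6-C2 and N9-C8, and these close a new ring of five atoms that shares C2 and C8 with the old one. C2-C8 drops to a single bond, and N6-N1 drops to a single bond as well.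

The forecaster reasoned that the two carbonyl groups would make the alkene strongly electron-poor. It expected the filled orbital of the azide to donate into the empty orbital of the alkene. The forecaster thought that the cyano group would lower the donor energy somewhat and so would give no help. In the forecaster's view N6 should carry the larger share of the donor lobe. The forecaster reasoned that the symmetric alkene would add no difference of its own, so any difference between the two new bonds would have to come from the azide. It expected N6-C2 to be the shorter of the two at the transition state and N9-C8 the longer. The forecaster inferred a central transition state from those lengths. The forecaster argued that the two methyl groups would push the barrier upward, and that the azide bending out of linearity would do the same. It reasoned that the anhydride ring should offset this by holding C2 and C8 in an arrangement that would welcome pyramidalisation. The forecaster inferred a figure for the barrier above the complex of the two partners from this balance.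

In the calculation, the path runs in one stage, and the saddle point has a single imaginary frequency of 382i cm-1. N6-C2 makes up 39% of the stretching of the two forming bonds in the imaginary mode, and N9-C8 makes up 61% of the stretching of the two forming bonds in the imaginary mode. The optimised structure of the saddle point has N6-C2 at 2.09 Å at the transition state. The forecast of 2.15 Å for N6-C2 came out 0.06 Å too long, which counts as a hit. The other new bond comes in at N9-C8 at 2.04 Å. The forecast of 2.30 Å for N9-C8 came out 0.26 Å too long. N9-C8 at the transition state, 2.04 Å, is shorter than N6-C2, 2.09 Å. The finished ring has N6-C2 at 1.48 Å at the product end of the path and N9-C8 at 1.50 Å.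

The bond orders are of Wiberg's kind, in the IAO basis and the charges are IAO charges, at B3LYP-D3(BJ)/def2-SVP. The two forming bonds appear as N6-C2 with a bond order of 0.35 at the transition state and N9-C8 with a bond order of 0.42. The bond order of N9-C8 at the transition state, 0.42, is larger than that of N6-C2, 0.35. The bonds of the old framework appear as N6-N1 with a bond order of 1.36 at the transition state, C2-C8 with a bond order of 1.33 and N1-N9 with a bond order of 2.07. N6-C2 has made 38% of its change in bond order, and N9-C8 has made 44% of its change in bond order. The two forming bonds have made 41% of their change in bond order on average. The blind forecast that the transition state would be central holds: the saddle point is central.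

Charges and orbitals come next. The aryl-bearing nitrogen has -0.26 e on N6 at the reactant end of the path, beside -0.17 e on N6 at the transition state. The free terminal nitrogen has -0.16 e on N9 at the reactant end of the path, beside -0.13 e on N9 at the transition state. Taken as whole molecules, the two partners carry a net charge of 0.00 e on partner A at the transition state and a net charge of 0.00 e on partner B at the transition state. The gap from the HOMO of partner B to the LUMO of partner A at B3LYP-D3(BJ)/def2-SVP, 6.0 eV, is larger than the gap from the HOMO of partner A to the LUMO of partner B at B3LYP-D3(BJ)/def2-SVP, 4.2 eV.

What does reaching this geometry cost in energy? The level is PBE0-D3(BJ)/def2-TZVP//B3LYP-D3(BJ)/def2-SVP in the gas phase, the energies are given in electronic energy and a barrier is counted from the complex of the two partners, unless something else is named. Reshaping each partner has its price: the electronic distortion energy of partner B at B3LYP-D3(BJ)/def2-SVP in the gas phase, 12.3 kcal/mol, is smaller than that of partner A, 26.0 kcal/mol. Against this stands an electronic interaction energy of -24.1 kcal/mol between the two distorted partners at the transition state at B3LYP-D3(BJ)/def2-SVP in the gas phase. The 26.0 kcal/mol of electronic energy to distort partner A, the 12.3 kcal/mol of electronic energy to distort partner B and the electronic interaction energy of -24.1 kcal/mol between them add up to the barrier of 14.2 kcal/mol in electronic energy above the separated molecules at B3LYP-D3(BJ)/def2-SVP in the gas phase. Closing the ring comes with a -8.9 kcal/mol reaction energy in electronic energy between the minima at the two ends of the path at PBE0-D3(BJ)/def2-TZVP//B3LYP-D3(BJ)/def2-SVP in the gas phase. The step itself has a barrier of 24.8 kcal/mol in electronic energy above the complex of the two partners at PBE0-D3(BJ)/def2-TZVP//B3LYP-D3(BJ)/def2-SVP in the gas phase. The blind forecast of 26.0 kcal/mol for the barrier in electronic energy above the complex of the two partners at PBE0-D3(BJ)/def2-TZVP//B3LYP-D3(BJ)/def2-SVP in the gas phase came out 1.2 kcal/mol too high, which counts as a hit.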